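`C/[CH:9]=[CH:8]/[CH2:4][SiH2:7]c1ccc([N+](=O)[O-])cc1`

Start with what sits around the reacting atoms. Si7 carries two hydrogens and an aryl ring with a nitro group para to silicon, and its fourth bond goes to C4, a methylene carbon. C4 is joined to C8, and C8 is double-bonded to C9. C9 holds a methyl group and one hydrogen, C8 holds one hydrogen, and the double bond is drawn trans, with the methyl group and C4 on opposite sides. The reaction as drawn is `C/[CH:9]=[CH:8]/[CH2:4][SiH2:7]c1ccc([N+](=O)[O-])cc1>>C[C@H:9]([CH:8]=[CH2:4])[SiH2:7]c1ccc([N+](=O)[O-])cc1`. The step drawn here, read from left to right, is a 1,3-silyl shift of an allylsilane.

The reacting atoms are Si7, C4, C8 and C9, a chain with silicon at one end and C9 at the other. Si7-C4 breaks and Si7-C9 forms. The carbon partner of silicon is therefore C4 on the left of the arrow and C9 on the right. In the same step C8-C9 drops to a single bond and C4-C8 rises to a double bond. The aryl ring and both hydrogens stay on silicon, and the nitro group is drawn unchanged, with the only formal charges of the molecule on its nitrogen and one of its oxygens. No atom is gained or lost, so the two structures are isomers. In the product C4 is the end methylene of a vinyl group. C9 now bears silicon, a methyl group, a hydrogen and that vinyl group. These are four different groups, so C9 is a stereocentre, drawn as one of its two mirror forms.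

Electronic energies in the gas phase, barriers from the reactant at its lowest located minimum; both levels on geometries from B3LYP-D3(BJ)/def2-SVP. At B3LYP-D3(BJ)/def2-SVP this step's barrier is 48.8 kcal/mol, at B3LYP-D3(BJ)/def2-TZVP 47.5 kcal/mol: a move by -1.3 kcal/mol. The 138 steps of its class computed alike show -1.3 kcal/mol in the median for that change, eight of ten between -1.6 kcal/mol and -0.9 kcal/mol: this step lies inside that span. What to allow for on a next step of this class computed alike: 0.4 kcal/mol around the barrier at B3LYP-D3(BJ)/def2-SVP with the class's median added, as in eight of ten or more of these steps. On this step itself 48.8 kcal/mol with the median added gives 47.5 kcal/mol, 0.0 kcal/mol from the 47.5 kcal/mol at B3LYP-D3(BJ)/def2-TZVP: within that allowance; without the median added the miss is 1.3 kcal/mol; this step is one of the 138 steps counted.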